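The alkyne `[CH:1]#[C:5]c1cccc(Cl)c1` has two reacting carbons: C1 bears a hydrogen, and C5 bears a benzene ring with a chlorine meta to the alkyne. Nitrous oxide, `[N-:8]=[N+:7]=[O:9]`, has N7 in the middle, with N8 at one end and O9 at the other. The two meet as drawn in `[N-:8]=[N+:7]=[O:9].Clc1cccc([C:5]#[CH:1])c1>>Clc1cccc(-[c:5]2[n:8][n:7][o:9][cH:1]2)c1`. As drawn, from left to right, this step is a 1,3-dipolar cycloaddition of nitrous oxide to an alkyne. O9-C1 and N8-C5 are the two new bonds, and they close a ring of five atoms in `Clc1cccc(-[c:5]2[cH:1][o:9][n:7][n:8]2)c1`: C1, C5, N8, N7 and O9, with the hydrogen still on C1 and the chlorophenyl ring on C5.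

How high is the barrier to that closure? The forecaster reasoned that nitrous oxide was a poor dipole. Bending the linear molecule was expected to cost a lot. Bending the alkyne carbons should also be costly. The forecaster judged that the aryl ring would help only slightly. For the reaction energy, the forecaster reasoned that two strong new bonds would replace two pi bonds. It thought that the weak nitrogen-oxygen bond of the product would give part of that gain back. The step should still release energy overall.

Unless the sentence names something else, read every energy as electronic energy at ωB97M-V/def2-TZVP on geometries from B3LYP-D3(BJ)/def2-SVP in the gas phase and every barrier as measured from the separated molecules. The calculation gives a barrier of 29.9 kcal/mol at ωB97M-V/def2-TZVP//B3LYP-D3(BJ)/def2-SVP in the gas phase, in electronic energy, above the separated molecules. The blind forecast of 28.0 kcal/mol for the barrier in electronic energy above the separated molecules at ωB97M-V/def2-TZVP//B3LYP-D3(BJ)/def2-SVP in the gas phase turned out 1.9 kcal/mol too low, which counts as a hit.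

The same saddle point can be quoted in other kinds of energy. With zero-point energy, it shows a barrier of 30.6 kcal/mol at ωB97M-V/def2-TZVP//B3LYP-D3(BJ)/def2-SVP in the gas phase, in electronic energy with zero-point energy, above the separated molecules. Enthalpy comes next, with a barrier of 30.0 kcal/mol at ωB97M-V/def2-TZVP//B3LYP-D3(BJ)/def2-SVP in the gas phase, in enthalpy, above the separated molecules. Harmonic free energy then yields a barrier of 40.4 kcal/mol at ωB97M-V/def2-TZVP//B3LYP-D3(BJ)/def2-SVP in the gas phase, in free energy (harmonic, 1 atm), above the separated molecules. The treatment of low modes after Grimme places each vibration's entropy between that of a harmonic oscillator and that of a free rotor, the softer vibrations closer to the rotor, and it leaves zero-point energy and enthalpy harmonic. That treatment brings a barrier of 41.4 kcal/mol at ωB97M-V/def2-TZVP//B3LYP-D3(BJ)/def2-SVP in the gas phase, in free energy (low modes after Grimme, 1 atm), above the separated molecules. A change of standard state then gives a barrier of 39.5 kcal/mol at ωB97M-V/def2-TZVP//B3LYP-D3(BJ)/def2-SVP in the gas phase, in free energy (low modes after Grimme, 1 M), above the separated molecules. Harmonic free energy in that standard state has a barrier of 38.5 kcal/mol at ωB97M-V/def2-TZVP//B3LYP-D3(BJ)/def2-SVP in the gas phase, in free energy (harmonic, 1 M), above the separated molecules.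

Every barrier so far counts from the separated molecules. The complex of the two partners is the other starting point, with a barrier of 32.4 kcal/mol at ωB97M-V/def2-TZVP//B3LYP-D3(BJ)/def2-SVP in the gas phase, in electronic energy, above the complex of the two partners. From that complex, free energy with low modes after Grimme gives a barrier of 34.0 kcal/mol at ωB97M-V/def2-TZVP//B3LYP-D3(BJ)/def2-SVP in the gas phase, in free energy (low modes after Grimme, 1 M), above the complex of the two partners.

The step ends with a reaction energy of -45.0 kcal/mol at ωB97M-V/def2-TZVP//B3LYP-D3(BJ)/def2-SVP in the gas phase, in electronic energy, between the separate, relaxed molecules of the two sides. The blind forecast of -36.0 kcal/mol for the reaction energy in electronic energy between the separate, relaxed molecules of the two sides at ωB97M-V/def2-TZVP//B3LYP-D3(BJ)/def2-SVP in the gas phase turned out 9.0 kcal/mol too high. The path itself has a reaction energy of -42.5 kcal/mol at ωB97M-V/def2-TZVP//B3LYP-D3(BJ)/def2-SVP in the gas phase, in electronic energy, between the minima at the two ends of the path. The geometry method assigns a reaction energy of -40.7 kcal/mol at B3LYP-D3(BJ)/def2-SVP in the gas phase, in electronic energy, between the minima at the two ends of the path.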